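Read as drawn, `F[C:5]([CH:3]=[CH2:1])=[CH2:6].c1csc([CH:2]=[O:9])c1>>F[C:5]1=[CH:3][CH2:1][C@H:2](c2cccs2)[O:9][CH2:6]1` places a fluorine atom on C5, next to the methylene end C6, and a thiophene ring directly on the aldehyde carbon C2. The step drawn here, read from left to right, is a hetero-Diels-Alder reaction of a diene with a heterodienophile. The diene, `[CH2:1]=[CH:3][C:5](=[CH2:6])F`, is a chain of four carbons in the order C1, C3, C5, C6, with double bonds C1-C3 and C5-C6 and a methylene group at each end; C3, next to the other end C1, bears hydrogen alone. The heterodienophile, `[O:9]=[CH:2]c1cccs1`, is an aldehyde with its carbon-oxygen double bond at C2-O9, attached to the thiophene ring at the ring carbon next to sulfur. The product, `F[C:5]1=[CH:3][CH2:1][C@H:2](c2cccs2)[O:9][CH2:6]1`, is one molecule with a six-membered ring of five carbons and one oxygen, in the order C1, C2, O9, C6, C5, C3. Two bonds form: C1-C2 links the methylene end remote from the fluorine to the aldehyde carbon, and C6-O9 links the methylene end beside the fluorine-bearing carbon to the aldehyde oxygen. No bond breaks as drawn. C1-C3, C5-C6 and C2-O9 each drops to a single bond, and C3-C5 rises to a double bond, which carries the fluorine at C5. C2 is now a stereocentre, drawn as one configuration, bearing the thiophene ring and one hydrogen. In this class two molecules become one; everything here is at B3LYP-D3(BJ)/def2-SVP in the gas phase, the geometries and harmonic frequencies too; both reaction energies are differences between the separate, relaxed molecules of the two sides, product side less reactant side. For this step the calculation gives a reaction energy of -19.2 kcal/mol in electronic energy and of -14.6 kcal/mol with zero-point energy: its correction is +4.6 kcal/mol. Zero-point energy is what vibrations hold even at absolute zero; two molecules end as one, so free motion has turned into further vibrations, and the product side holds more zero-point energy. Over all 22,029 computed steps in which two molecules become one, whatever their class, none larger than 28 non-hydrogen atoms, the median of the corrections is +4.5 kcal/mol and four in five fall between +3.4 kcal/mol and +5.6 kcal/mol; without a class to go by, the estimate is the electronic reaction energy plus 4.5 kcal/mol, give or take 1.1 kcal/mol. That margin comes from the classes counted, most of them cycloadditions, and holds less often outside them. Among 648 counted steps of this class the median correction is +5.0 kcal/mol; +3.4 kcal/mol to +5.7 kcal/mol holds four in five; this step's own correction lies inside that range. The class's rule gives a further step's reaction energy with zero-point energy as its electronic reaction energy plus 5.0 kcal/mol, give or take 1.6 kcal/mol, as far as that range reaches from the median; the margins told here describe the correction's spread, not the reaction energy's accuracy. Worked on this step, the rule by the count of molecules gives -14.7 kcal/mol; computed: -14.6 kcal/mol; 0.1 kcal/mol apart, inside the count's margin of 1.1 kcal/mol. With the class's median instead, -19.2 kcal/mol plus 5.0 kcal/mol makes -14.2 kcal/mol, 0.4 kcal/mol away from the computed -14.6 kcal/mol, inside the class's margin of 1.6 kcal/mol; of the two the rule by the count of molecules lands nearer.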